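`C[Si](C)(C)Oc1cc[c:4](-[c:1]2[n:9][o:8][c:5](=O)[o:3]2)cn1`

Start with the bonds you have to make and break. C4-N9 has to form, while C4-C1, N9-O8 and C5-O3 have to break. Here is the reaction on the board: `C[Si](C)(C)Oc1cc[c:4](-[c:1]2[n:9][o:8][c:5](=O)[o:3]2)cn1>>C[Si](C)(C)Oc1cc[c:4]([N:9]=[C:1]=[O:3])cn1.O=[C:5]=[O:8]`.

The step drawn here, read from left to right, is a loss of carbon dioxide from a dioxazolone to an isocyanate (the Lossen type).

Now read the left side with me. You see a five-membered ring made of C1, N9, O8, C5 and O3, and C5 also carries a carbonyl oxygen outside that ring. C1 is the ring atom bonded to C4, and C4 belongs to a pyridine ring, which bears a trimethylsilyl ether oxygen at another position. What changes on the right? C4 is now bonded to N9, and the chain N9, C1, O3 makes up the isocyanate group. C5 goes off with O8 and its carbonyl oxygen as carbon dioxide. C1-O3 rises to a double bond, and O8-C5 rises to a double bond as well. The silyl ether and the pyridine ring are drawn alike on both sides. So one bond forms and three break in the drawing, with C4 trading C1 for N9 as its partner.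

That leaves you with open questions: how high, where, and in what order? We take them along the path.

For the energies, unless something else is named, an energy here is an electronic energy at B3LYP-D3(BJ)/def2-SVP in the gas phase, and a barrier is counted from the minimum at the reactant end of the path. For the bonds, the bond orders are of Wiberg's kind, in the IAO basis.

In the five-membered ring, look at N9-O8 and C5-O3, and keep an eye on C4 as well: 25% into the stretch of the path in which the bonds change, the electronic energy at B3LYP-D3(BJ)/def2-SVP in the gas phase stands at 38.1 kcal/mol above the minimum at the reactant end of the path; C4-N9 is 2.22 Å long (bond order 0.09), C4-C1 is 1.50 Å long (0.92), N9-O8 is 1.81 Å long (0.55), C5-O3 is 1.92 Å long (0.38).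

What barrier stands in the way of C4-N9? The calculation finds a barrier in electronic energy above the minimum at the reactant end of the path at B3LYP-D3(BJ)/def2-SVP in the gas phase that comes to 40.8 kcal/mol. Right beside it stands a barrier in electronic energy above the minimum at the reactant end of the path at ωB97M-V/def2-TZVP//B3LYP-D3(BJ)/def2-SVP in the gas phase that comes to 43.9 kcal/mol.

Where does the transition state lie on the way from C4-C1 to C4-N9? The transition state lies at 34% of the stretch of the path in which the bonds change.

How far have C4-N9, C4-C1, N9-O8 and C5-O3 got there? The four forming and breaking bonds have made 44% of their change in bond order at the transition state, on average: by that measure (under 40% early, over 60% late) it is central; where it lies on the way, in per cent of the stretch, is another measure.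

Do C4-N9, C4-C1, N9-O8 and C5-O3 change together or one after the other? Along the path C5-O3 changes before C4-N9, and along the path C5-O3 changes before C4-C1. Turn to N9-O8 and you find that along the path N9-O8 changes before C4-C1, and along the path C4-N9 lags behind N9-O8.

Now turn to C4-N9 and C4-C1, the bonds at C4 that you started with: 74% into the stretch of the path in which the bonds change, the electronic energy at B3LYP-D3(BJ)/def2-SVP in the gas phase stands at 7.1 kcal/mol above the minimum at the reactant end of the path; C4-N9 is 1.57 Å long (bond order 0.77), C4-C1 is 1.75 Å long (0.33), N9-O8 is 2.55 Å long (0.00), C5-O3 is 2.45 Å long (0.02).

Mind you, at 74% of that stretch the path is not yet at its end: the energy there lies 51.8 kcal/mol above the minimum at the product end of the path. The step as drawn has a reaction energy of -44.7 kcal/mol in electronic energy between the minima at the two ends of the path at B3LYP-D3(BJ)/def2-SVP in the gas phase.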